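In `O[CH2:4][C:5]#[N:1]>>O[CH2:4][N+:1]#[C-:5]`, the new bond C4-N1 has to form and the bond C4-C5 has to break. A class here gathers steps in which the same bonds change; in this step a carbon-nitrogen bond forms and a carbon-carbon bond breaks; its fellow members are steps that start from one molecule, from two public data sets, recomputed here. Of a structure only the changing bonds, and which of them have an atom in common, decide on membership; 10 non-hydrogen atoms is the largest member's size. The reactant `[N:1]#[C:5][CH2:4]O` is hydroxyacetonitrile, an open chain of four non-hydrogen atoms. Its methylene carbon C4 is a saturated centre with four single bonds: to the hydroxyl oxygen, to two hydrogens and to the cyano carbon C5. C5 has two neighbours, C4 and the nitrogen N1, and is tied to N1 by a triple bond. N1 is the terminal atom of the chain, and no atom of the reactant bears a formal charge. The hydroxyl group carries one hydrogen of its own on oxygen. The product `[C-:5]#[N+:1][CH2:4]O` is hydroxymethyl isocyanide, an isomer of the reactant. C4 now bears nitrogen in place of carbon, beside its hydroxyl group. N1, with the neighbours C4 and C5, carries a formal positive charge. C5, bonded to N1 alone, is the new terminal atom of the chain and carries a formal negative charge. Electronic energies in the gas phase, barriers from the minimum at the reactant end of the path; both levels on geometries from B3LYP-D3(BJ)/def2-SVP. Between M06-2X/def2-TZVP and ωB97M-V/def2-TZVP this step's barrier moves by -1.0 kcal/mol: from 52.5 kcal/mol to 51.5 kcal/mol. For that change the class's median is -0.6 kcal/mol over 297 steps computed alike; eight of ten lie between -1.4 kcal/mol and +2.3 kcal/mol; this step lies inside that span. The class moves by -0.6 kcal/mol in the median, by less than its allowance; on a single step the median may help or not; the barrier at ωB97M-V/def2-TZVP of a next step computed alike is estimated by its barrier at M06-2X/def2-TZVP with the class's median added, give or take 2.9 kcal/mol: eight of ten or more of the counted steps lay inside. With nothing added this step's barriers at M06-2X/def2-TZVP and at ωB97M-V/def2-TZVP lie 1.0 kcal/mol apart; the sum with the median, 51.9 kcal/mol, is 0.4 kcal/mol off, within the allowance. This step belongs to the 297 steps counted.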